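Let's write the step on the board and look at what sits on the reacting atoms: `CC(=O)/[CH:9]=[N+:2](/C)[O-:4].c1cc([C:7]#[CH:1])ccn1>>CC(=O)[C@@H:9]1[N:2](C)[O:4][CH:1]=[C:7]1c1ccncc1`. On the left, C9 carries an acetyl group and one hydrogen and is double-bonded to N2. N2 carries a methyl group and O4, with a positive formal charge on N2 and a negative one on O4. In the second molecule, C7 carries a pyridine ring, and C1, at the other end of the triple bond, carries a hydrogen.

The step drawn here, read from left to right, is a 1,3-dipolar cycloaddition of a nitrone to an alkyne.

Two bonds must form, C9-C7 and O4-C1. C9-N2 drops to a single bond. C7-C1 is drawn triple on the left and double on the right. The product holds a ring of five atoms: C9, N2, O4, C1 and C7.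

At the saddle point the reacting atoms form a ring of five atoms, and the acetyl group is s-trans, with its oxygen on the side of its bond to C9 away from the double bond C9-N2. That saddle point and the minima on both sides were optimised at B3LYP-D3(BJ)/def2-SVP, and every other level we take up today is a single point on those geometries.

So we have two questions for the board. How high is the barrier at the level of the optimisation, and what does the reaction energy come to? And what does each of the other levels give for the same two quantities?

We begin with a convention: unless something else is named, barriers are counted from the separated molecules and given in electronic energy, in the gas phase, at B3LYP-D3(BJ)/def2-SVP. For the step we are looking at, the calculation gives a barrier that comes to 7.7 kcal/mol above the separated molecules, in electronic energy at B3LYP-D3(BJ)/def2-SVP in the gas phase. Beside it we write a reaction energy that comes to -49.3 kcal/mol between the separate, relaxed molecules of the two sides, in electronic energy at B3LYP-D3(BJ)/def2-SVP in the gas phase.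

Now we go through the single points one level at a time, beginning with M06-2X/6-311+G(d,p). On the board goes a barrier that comes to 11.2 kcal/mol above the separated molecules, in electronic energy at M06-2X/6-311+G(d,p)//B3LYP-D3(BJ)/def2-SVP in the gas phase. The whole step comes with a reaction energy that comes to -49.5 kcal/mol between the separate, relaxed molecules of the two sides, in electronic energy at M06-2X/6-311+G(d,p)//B3LYP-D3(BJ)/def2-SVP in the gas phase. Going from B3LYP-D3(BJ)/def2-SVP to M06-2X/6-311+G(d,p)//B3LYP-D3(BJ)/def2-SVP, in electronic energy in the gas phase, raises the barrier, counted from the separated molecules, by 3.5 kcal/mol.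

Our next level is PBE0-D3(BJ)/def2-TZVP. Here the calculation has a barrier that comes to 10.2 kcal/mol above the separated molecules, in electronic energy at PBE0-D3(BJ)/def2-TZVP//B3LYP-D3(BJ)/def2-SVP in the gas phase. For the step as a whole we note a reaction energy that comes to -50.9 kcal/mol between the separate, relaxed molecules of the two sides, in electronic energy at PBE0-D3(BJ)/def2-TZVP//B3LYP-D3(BJ)/def2-SVP in the gas phase. Going from B3LYP-D3(BJ)/def2-SVP to PBE0-D3(BJ)/def2-TZVP//B3LYP-D3(BJ)/def2-SVP, in electronic energy in the gas phase, raises the barrier, counted from the separated molecules, by 2.5 kcal/mol.

That leaves ωB97M-V/def2-TZVP. We add a barrier that comes to 11.9 kcal/mol above the separated molecules, in electronic energy at ωB97M-V/def2-TZVP//B3LYP-D3(BJ)/def2-SVP in the gas phase. Under it stands a reaction energy that comes to -50.7 kcal/mol between the separate, relaxed molecules of the two sides, in electronic energy at ωB97M-V/def2-TZVP//B3LYP-D3(BJ)/def2-SVP in the gas phase. Going from B3LYP-D3(BJ)/def2-SVP to ωB97M-V/def2-TZVP//B3LYP-D3(BJ)/def2-SVP, in electronic energy in the gas phase, raises the barrier, counted from the separated molecules, by 4.2 kcal/mol.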